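What could the forecaster see, and what was hidden from it? It had the two drawn structures, `Nc1ccc[nH]1` and `N[C@@]12C=C[C@@H]1N2`, the bonds that change, and the method to be used. It had no energy, no distance and no bond order.

What do the drawings alone say? In `N[c:8]1[nH][cH:4][cH:7][cH:9]1` a five-membered ring holds the ring nitrogen between C8 and C4, and C8 carries the amino group. In `N[C@:8]12N[C@H:4]1[CH:7]=[CH:9]2` the C8-C4 bond forms. C8, C4 and the ring nitrogen then make a ring of three atoms, and C8, C9, C7 and C4 make a ring of four. The drawn double bond of the product lies between C7 and C9.

How did the forecaster get from there to a barrier? The forecaster reasoned that the closure would be a four-electron process forced into a forbidden sense of rotation. It expected the cost of giving up the cyclic conjugation and of building two small rings to come on top of that. The forecaster thought that the amino lone pair would donate into C8 and should ease the climb somewhat, and it held that this help could not remove the basic cost. On the position of the saddle point, the forecaster argued that a step expected to cost so much energy should have a transition state close to the product. It therefore expected the C8-C4 distance there to be near that of a stretched single bond.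

What has to be known to test this? The geometry comes before anything else. The calculation gives C8-C4 measuring 1.92 Å at the transition state, against C8-C4 measuring 1.51 Å at the product end of the path. The saddle point has a single imaginary frequency of 458i cm-1, and the path runs in one stage.

How much of a bond is there at that distance? A convention is needed here: bond orders are Wiberg bond orders in the IAO basis and charges are IAO charges, at B3LYP-D3(BJ)/def2-SVP. The calculation gives a bond order of 0.38 for C8-C4 at the transition state, and C8-C4 stands at 33% of its change in bond order. Around the carbon chain it finds a bond order of 0.96 for C8-C9, a bond order of 1.64 for C9-C7 and a bond order of 1.19 for C7-C4.

Does charge build up on the two carbons that join? For C8 the calculation gives 0.15 e on C8 at the reactant end of the path and 0.35 e on C8 at the transition state. For C4 it gives -0.12 e on C4 at the reactant end of the path and -0.27 e on C4 at the transition state.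

How high is the climb? The convention for energies: barriers are counted from the minimum at the reactant end of the path; unless something else is named they are given in electronic energy, in the gas phase, at M06-2X/def2-TZVP//B3LYP-D3(BJ)/def2-SVP. The calculation gives a barrier of 91.7 kcal/mol in electronic energy above the minimum at the reactant end of the path at M06-2X/def2-TZVP//B3LYP-D3(BJ)/def2-SVP in the gas phase. Across the whole step it gives a reaction energy of 71.6 kcal/mol in electronic energy between the minima at the two ends of the path at M06-2X/def2-TZVP//B3LYP-D3(BJ)/def2-SVP in the gas phase.

Now the guesses, one at a time. On the distance: the blind forecast of 1.88 Å for C8-C4 at the transition state came out 0.04 Å too short, which counts as a hit. On the look of the saddle point: the blind forecast that the transition state would be late does not hold: this is an early transition state. On the height: the blind forecast of 72.0 kcal/mol for the barrier in electronic energy above the minimum at the reactant end of the path at M06-2X/def2-TZVP//B3LYP-D3(BJ)/def2-SVP in the gas phase came out 19.7 kcal/mol too low.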